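`CCC(=O)[C:7](=[CH2:5])[CH2:1][N+:4](C)(C)[O-:8]>>CCC(=O)[C:7]([CH2:5][O:8][N:4](C)C)=[CH2:1]`

`C[N+:4](C)([CH2:1][C:7](C1CC1)=[CH2:5])[O-:8]>>C[N:4](C)[O:8][CH2:5][C:7](C1CC1)=[CH2:1]`

Read from left to right, both reactions drawn here are of one class: each is a [2,3]-Meisenheimer rearrangement of an allylic amine oxide.

The single change between the two structures is the group on C7: the propanoyl member carries a propanoyl group there, and the cyclopropyl member carries a cyclopropyl group. In the propanoyl member, the ketone carbonyl carbon is bonded directly to C7, with an ethyl group on its other side. The cyclopropyl group is a three-membered carbon ring, attached through one of its ring carbons. The rest of the drawing is common to both starting materials. N4 bears the positive charge and carries two methyl groups, the negatively charged oxygen O8 and the carbon C1. C1 is bonded to C7, and C7 is double-bonded to the methylene end C5. In both reactions, the new bond C5-O8 forms and C1-N4 breaks. C5-C7 drops to a single bond, and C7-C1 rises to a double bond. The changed group sits on C7, the middle carbon of the allyl unit, directly next to both C1 and C5, the carbons that lose and gain a bond. Each product is a neutral hydroxylamine ether: O8 links C5 to N4, which keeps its two methyl groups, and C1 is now the methylene end of the alkene.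

Two barriers that lie 1.0 kcal/mol or less apart count as too close to call; every barrier below is an electronic energy in the gas phase; both levels use one set of geometries, optimised at B3LYP-D3(BJ)/def2-SVP; the two barriers have the same kind of zero: the reactant at its lowest located minimum. At B3LYP-D3(BJ)/def2-SVP the barrier is 10.0 kcal/mol for the propanoyl member and 13.1 kcal/mol for the cyclopropyl member; the propanoyl member's is the lower by 3.1 kcal/mol. The barriers at ωB97M-V/def2-TZVP are 17.3 kcal/mol for the propanoyl member and 23.7 kcal/mol for the cyclopropyl member; the propanoyl member's is the lower by 6.4 kcal/mol. With the change of level the propanoyl member's barrier moves by +7.3 kcal/mol and the cyclopropyl member's by +10.6 kcal/mol; the gap, the cyclopropyl member's barrier less the propanoyl member's, goes from +3.1 kcal/mol to +6.4 kcal/mol: a move of 3.3 kcal/mol. Across 196 counted pairs of 103 reactions in this class, a gap moves by 1.1 kcal/mol in the median where a barrier moves by 10.5 kcal/mol (sizes alone), and by 2.6 kcal/mol or less in eight pairs of ten; of the 110 pairs with a called gap at B3LYP-D3(BJ)/def2-SVP the order is the same at ωB97M-V/def2-TZVP for 96, the other way round for none and too close to call for 14; this pair is among those counted. For a further pair of this class, take the gap at B3LYP-D3(BJ)/def2-SVP as the estimate of the gap at ωB97M-V/def2-TZVP, usually to within 2.6 kcal/mol; against a gap's 1.1 kcal/mol, a barrier's own median move is 10.5 kcal/mol: twice as much or more; these numbers are on the change of level alone, not on how true either level is. This pair's gap moves by 3.3 kcal/mol, beyond the allowance of 2.6 kcal/mol; and the order stands: the lower barrier is the propanoyl member's at B3LYP-D3(BJ)/def2-SVP and at ωB97M-V/def2-TZVP.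

How often such an estimate holds was counted on some computed cases of the class; for further cases it may hold less often.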